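Start with what sits on the labelled atoms of this drawing: `CC(=O)[C@@H:2]1[C:5](=O)[O:1][C:7]1=C(C)C>>CC(=O)[CH:2]=[C:7]=C(C)C.O=[C:5]=[O:1]`. The step drawn here, read from left to right, is a loss of carbon dioxide from a 4-alkylidene beta-lactone to an allene. What do you find on the left? One molecule, `CC(=O)[C@@H:2]1[C:5](=O)[O:1][C:7]1=C(C)C`, with a four-membered ring of three carbons and one oxygen. C2 bears an acetyl group and a hydrogen. C5 bears a carbonyl oxygen. C7 bears a double bond to a carbon with two methyl groups. O1 is the ring oxygen, bonded to C5 and to C7. And on the right? Two molecules: the allene `CC(=O)[CH:2]=[C:7]=C(C)C` and carbon dioxide `O=[C:5]=[O:1]`. Which bonds are gone? C2-C5 breaks, and O1-C7 breaks. These are two bonds on opposite sides of the ring, and with both gone the ring is open. Which bonds are new? No pair of atoms is joined on the right that was apart on the left. What you get are two bonds drawn single on the left and double on the right: C2-C7 rises to a double bond, and C5-O1 rises to a double bond. Where does that leave C7? It is the middle carbon of the allene, with the acetyl group at the C2 end and the two methyl groups at the other end. And C5? It is the carbon of carbon dioxide, double-bonded to O1 and to the former carbonyl oxygen.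

In this class one molecule becomes two; the level is B3LYP-D3(BJ)/def2-SVP in the gas phase, for geometries and harmonic frequencies too; both reaction energies are taken between the separate, relaxed molecules of the two sides, the reactant side's energy being taken off the product side's; free energies are for ideal gases at 298.15 K, each species at 1 atm. The electronic reaction energy of this step, -2.5 kcal/mol, becomes -16.4 kcal/mol in free energy: the correction amounts to -13.9 kcal/mol. The entropy term alone comes to -12.3 kcal/mol: two molecules move and turn freely where one did, and what was vibration is now free motion; the remaining -1.6 kcal/mol of the correction comes from zero-point energy and thermal enthalpy. Over all 8,144 computed steps in which one molecule becomes two, whatever their class, none larger than 24 non-hydrogen atoms, the corrections have their median at -15.1 kcal/mol; -17.1 kcal/mol to -13.3 kcal/mol holds four in five; a step of an unknown class can go by this: take 15.1 kcal/mol off its electronic reaction energy, give or take 2.0 kcal/mol. That margin comes from the steps counted, most of which lose a small molecule, and does not hold for every class: many steps that split a molecule take off about 18 kcal/mol. -14.1 kcal/mol is the median correction of 60 counted steps of this one class; four in five of them lie from -14.3 kcal/mol to -13.6 kcal/mol; the step told here stands inside that range. The class's rule gives a further step's reaction energy in free energy as its electronic reaction energy less 14.1 kcal/mol, give or take 0.5 kcal/mol, that range's farthest reach from its median; both margins are on the correction between the two kinds of energy, neither on the level's own error. On this step the coarser rule gives -17.6 kcal/mol against -16.4 kcal/mol computed: 1.2 kcal/mol apart, inside the coarser rule's margin of 2.0 kcal/mol. The class's rule, worked likewise: -2.5 kcal/mol less 14.1 kcal/mol gives -16.6 kcal/mol, 0.2 kcal/mol from the computed -16.4 kcal/mol, inside the class's margin of 0.5 kcal/mol; of the two the class's rule lands nearer.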